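`CO[C:4]1=[CH:9][CH:2]=[CH:5][C@@H:8]1[SiH3:1]>>CO[C:4]1([SiH3:1])[CH:9]=[CH:2][CH:5]=[CH:8]1`

`Cc1ccc([C:4]2=[CH:9][CH:2]=[CH:5][C@H:8]2[SiH3:1])cc1>>Cc1ccc([C:4]2([SiH3:1])[CH:9]=[CH:2][CH:5]=[CH:8]2)cc1`

The two reactions shown share their class: either one, taken from left to right as drawn, is a [1,5]-sigmatropic shift of a silyl group around a cyclopentadiene ring.

The one change between the two structures: the methoxy member has a methoxy group where the 4-methylphenyl member has a 4-methylphenyl group. Left-hand side of each: a five-membered carbon ring, joined in the sequence C4, C9, C2, C5, C8 with C8 bonded back to C4, and a silyl group and a hydrogen on C8. Right-hand side of each: the same five carbons, the silyl group on C4, and one hydrogen on each of the other four ring carbons. For both members, Si1-C4 forms and Si1-C8 breaks. C8-C5 and C9-C2 each rise to a double bond, and C4-C9 and C2-C5 each drop to a single bond. The changed group stands on C4 on both sides, directly on an atom whose bonds change. The methoxy group is joined to C4 through its oxygen, the 4-methylphenyl group through a ring carbon para to the methyl. On the left-hand side C4 is the ring neighbour of C8, the atom holding the silyl group; on the right-hand side C4 holds both the changed group and the silyl group.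

Reactants and products keep their gas-phase structures, and the solvent model is applied to these in a single-point calculation; the reaction energies compared are electronic ones, from the single level B3LYP-D3(BJ)/def2-SVP; a reaction energy is, for both members, the difference between the reactant and the product, each at its lowest located minimum, left-hand side subtracted from right-hand side; reaction energies are ranked with their signs, the more negative being the lower, and not ranked at 1.0 kcal/mol or less apart.

In the gas phase the reaction energy of the methoxy member is 14.8 kcal/mol and that of the 4-methylphenyl member 7.6 kcal/mol: the 4-methylphenyl member is lower in reaction energy by 7.2 kcal/mol.

In a conductor-like polarizable continuum model of toluene the methoxy member shows a reaction energy of 14.8 kcal/mol, the 4-methylphenyl member one of 7.8 kcal/mol: a difference of 7.0 kcal/mol, and the 4-methylphenyl member lies lower.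

The 4-methylphenyl member's reaction energy less the methoxy member's equals the energy of an exchange on paper, in which the 4-methylphenyl member's reaction runs forwards and the methoxy member's backwards.

The step from the gas phase to the conductor-like model of toluene changes the reaction energy of the methoxy member by 0.0 kcal/mol and that of the 4-methylphenyl member by +0.2 kcal/mol; with its sign, the difference is -7.2 kcal/mol before and -7.0 kcal/mol after the change, 0.2 kcal/mol apart.

For 127 pairs from 106 reactions of the class, one reaction energy shifts by 0.1 kcal/mol and a pair's difference by 0.2 kcal/mol (median sizes); in eight pairs out of ten the difference changes by 0.3 kcal/mol at most; a lower member is named in the gas phase in 108 pairs; in the conductor-like model of toluene that member stays lower in 105, gives way in none, and the call is too close in 3; that count includes this pair.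

Given a further pair from this class, the difference in the gas phase serves as the estimate in the conductor-like model of toluene, to within 0.3 kcal/mol eight times out of ten; in 105 of the 108 ranked pairs the lower member stays the same; in this class one reaction energy alone shifts no more than a difference changes: 0.1 kcal/mol against 0.2 kcal/mol in the median; what is measured is the change of medium, not the error of the continuum model.

Held against that rule, this pair's difference changes by 0.2 kcal/mol, within the rule's 0.3 kcal/mol; the 4-methylphenyl member stays the lower member, in the gas phase and in the conductor-like model of toluene.

How often such an estimate holds was counted on some computed cases of the class; for further cases it may hold less often.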